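`C/[N:5]=[CH:4]/[CH:8]=[C:9](/c1cccc([N+](=O)[O-])c1)[CH3:3]>>C[NH:5]/[CH:4]=[CH:8]\[C:9](c1cccc([N+](=O)[O-])c1)=[CH2:3]`

`C/[N:5]=[CH:4]/[CH:8]=[C:9](/C=O)[CH3:3]>>C[NH:5]/[CH:4]=[CH:8]\[C:9](C=O)=[CH2:3]`

Read from left to right, both reactions drawn here are of one class: each is a [1,5] sigmatropic shift of hydrogen from a methyl group, cis to the imine carbon and facing the lone pair of nitrogen, to the nitrogen of a 1-azadiene, giving a dienamine.

The backbone is common to both reactions. N5 carries a methyl group and is double-bonded to C4, C4 is joined to C8, C8 is double-bonded to C9, and C9 carries the methyl carbon C3, which holds H3. The changes in bonding are common as well: in the 3-nitrophenyl member and the formyl member alike, H3-N5 forms and H3-C3 breaks. In the same step, C3-C9 and C8-C4 each rise to a double bond, while C9-C8 and C4-N5 each drop to a single bond.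

One group differs, and it sits on C9. That atom is directly bonded to C3, the carbon that H3 leaves, and stands three bonds along the chain from N5. C9 takes part in neither H3-N5 nor H3-C3. In the 3-nitrophenyl member, C9 is attached to a benzene ring through one ring carbon, and a nitro group stands two ring bonds away from that carbon. In the formyl member, C9 is attached to an aldehyde carbon, which is double-bonded to oxygen and bears one hydrogen.

In each product, N5 carries the former H3 and the methyl group, C4 is double-bonded to C8, and C3 is a methylene end double-bonded to C9. The group on C9 is untouched.

Every barrier below is computed at B3LYP-D3(BJ)/def2-SVP in the gas phase; one set of geometries, from B3LYP-D3(BJ)/def2-SVP, serves both kinds of energy, and the harmonic frequencies come from there too; for either member a barrier is the height above the reactant at its lowest located minimum; gaps of 1.0 kcal/mol or less are left uncalled; 298.15 K and 1 atm, ideal gas, are the conditions of the free energies.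

In electronic energy the calculation gives 24.2 kcal/mol for the 3-nitrophenyl member and 27.5 kcal/mol for the formyl member; between the two lies a gap of 3.3 kcal/mol, the 3-nitrophenyl member being the lower.

In free energy the barrier is 22.2 kcal/mol for the 3-nitrophenyl member and 25.5 kcal/mol for the formyl member: the two lie 3.3 kcal/mol apart, and the 3-nitrophenyl member has the lower barrier.

With the change of the kind of energy the 3-nitrophenyl member's barrier moves by -2.0 kcal/mol and the formyl member's by -2.0 kcal/mol: taken as the formyl member's barrier less the 3-nitrophenyl member's, the gap is +3.3 kcal/mol before the change and after, the same to the tenth.

Across 163 counted pairs of 135 reactions in this class, a gap moves by 0.3 kcal/mol in the median where a barrier moves by 1.9 kcal/mol (sizes alone), and by 0.7 kcal/mol or less in eight pairs of ten; the order that is called in electronic energy, in 91 pairs, stands in free energy in 83, is turned round in none and is too close to call in 8; this pair is among those counted.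

As for a further pair of this class, carry the gap over from electronic energy to free energy unchanged and allow 0.7 kcal/mol, which covers eight cases of ten; against a gap's 0.3 kcal/mol, a barrier's own median move is 1.9 kcal/mol: twice as much or more; these numbers leave aside how near the harmonic treatment comes to the truth.

The gap of this pair moves by 0.0 kcal/mol, which lies within the 0.7 kcal/mol that covers eight cases of ten; the order of the two holds, with the 3-nitrophenyl member the lower in electronic energy as in free energy.

How often such an estimate holds was counted on some computed cases of the class; for further cases it may hold less often.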